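Student: How high is the barrier for `C1CC([C:7](C2CCC2)([C:2](=[O:6])[O-:4])[N+:1](=[O:9])[O-:8])C1>>[O:6]=[C:2]=[O:4].C1CC([C:7](C2CCC2)=[N+:1]([O-:9])[O-:8])C1`, and what does its transition state look like?

Tutor: A forecaster's first thought here would be that the electron pair of the breaking C2-C7 bond should stay on C7 and flow on into the nitro group. The step drawn here, read from left to right, is a loss of carbon dioxide from a nitroacetate anion.

Let us read the drawing slowly, because everything that comes next starts from it. C7 carries two cyclobutyl rings, the nitrogen N1 of the nitro group and the carboxylate carbon C2. Each cyclobutyl ring has four carbons. C2-C7 breaks, so C2 leaves with O4 and O6 as carbon dioxide. O4-C2 rises to a double bond. C7-N1 rises to a double bond as well, and N1-O9 drops to a single bond. The anion left behind has C7 bearing its two rings, and N1 bears two negatively charged oxygens.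

Now follow the forecaster's reasoning. The forecaster expected the negative charge to spread over the two oxygens on N1, and it reasoned that this should be the driving force of the step. To the forecaster, the nitro group should do the heavy work of taking up the charge. It also expected C7 to flatten as the bond stretched, and it judged that the two rings should lower the barrier somewhat. The forecaster reasoned that a step of this sort should be easy yet still have a real barrier, and from this it settled on a figure. It thought the product should be quite stable, and it assumed that the step should be exothermic or near thermoneutral. The forecaster reasoned that the saddle point should therefore come before the midpoint of the stretching. It expected the carboxylate to be only starting to straighten toward carbon dioxide, with C7 partly flattened. The forecaster argued that the charge should still be on its way to the nitro group at that point, and it concluded that the transition state should be early. It also expected a C2-C7 length at the saddle point to suit that picture.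

Now we can turn to the calculation. The setting, unless another is named: enthalpy, ωB97M-V/def2-TZVP//B3LYP-D3(BJ)/ma-def2-SVP (with p functions on hydrogen), a conductor-like polarizable continuum model of water, with a barrier measured from the reactant at its lowest located minimum; the geometries were optimised in that medium too. The path runs in one stage. The climb along that path comes out as a barrier of 20.0 kcal/mol at ωB97M-V/def2-TZVP//B3LYP-D3(BJ)/ma-def2-SVP (with p functions on hydrogen) in a conductor-like polarizable continuum model of water, in enthalpy, above the reactant at its lowest located minimum. The blind forecast of 23.0 kcal/mol for the barrier in enthalpy above the reactant at its lowest located minimum at ωB97M-V/def2-TZVP//B3LYP-D3(BJ)/ma-def2-SVP (with p functions on hydrogen) in a conductor-like polarizable continuum model of water came out 3.0 kcal/mol too high. Between the two sides of the drawn reaction stands a reaction energy of 14.9 kcal/mol at ωB97M-V/def2-TZVP//B3LYP-D3(BJ)/ma-def2-SVP (with p functions on hydrogen) in a conductor-like polarizable continuum model of water, in enthalpy, between the separate, relaxed molecules of the two sides. The forecaster's guess that the step would be exothermic or near thermoneutral does not hold at this level: measured this way, it is endothermic.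

Next, take the breaking bond and its geometry. The optimised path starts with a C2-C7 distance of 1.58 Å at the reactant end of the path and reaches the saddle point with a C2-C7 distance of 2.28 Å at the transition state. The forecast of 2.10 Å for C2-C7 came out 0.18 Å too short.

Lengths are one measure, and the bonding at the saddle point is another. For that, charges are IAO charges and bond orders are Wiberg bond orders in the IAO basis, at B3LYP-D3(BJ)/ma-def2-SVP (with p functions on hydrogen). The breaking bond stands at a bond order of 0.23 for C2-C7 at the transition state. C2-C7 has covered 74% of the way to its product bond order. Around the departing carbon, the saddle point has a bond order of 1.79 for O4-C2 and a bond order of 1.78 for O6-C2. Around the nitrogen, the same structure has a bond order of 1.24 for C7-N1, a bond order of 1.27 for N1-O9 and a bond order of 1.26 for N1-O8.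

The charges on the two carbons of the breaking bond complete the picture. The departing carbon carries a charge of 0.51 e on C2 at the reactant end of the path and a charge of 0.61 e on C2 at the transition state. The carbon that stays carries a charge of 0.02 e on C7 at the reactant end of the path and a charge of -0.06 e on C7 at the transition state.

That leaves your second question, the look of the transition state. The blind forecast that the transition state would be early does not hold: the saddle point is late.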